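`CC(C)(C)/[CH:4]=[O+:2]/[BH-:5](C)C`

A tert-butyl group and one hydrogen sit on C4, and two methyl groups and H5 sit on B5, in the reaction `CC(C)(C)/[CH:4]=[O+:2]/[BH-:5](C)C>>CC(C)(C)[CH2:4][O:2][B:5](C)C`. As drawn, from left to right, this step is a hydride shift from boron to carbon in the Lewis adduct of a borane and a carbonyl compound. The reactant is the adduct of an aldehyde with dimethylborane: C4 is double-bonded to O2, O2 is singly bonded to B5, O2 bears a formal positive charge and B5 a formal negative charge. H5 passes from B5 to C4: the H5-C4 bond forms, the B5-H5 bond breaks, and C4-O2 drops to a single bond. C4 in the product is a methylene carbon bearing the tert-butyl group and O2. The product is an uncharged alkoxyborane, in which O2 links C4 to a three-coordinate B5. Each barrier stands above the reactant at its lowest located minimum; every barrier here is an electronic energy at B3LYP-D3(BJ)/def2-SVP; a solvent model enters by single points alone, on the geometries optimised in the gas phase. This step has a barrier of 12.7 kcal/mol in the gas phase and one of 14.2 kcal/mol in a conductor-like polarizable continuum model of toluene: a change of +1.5 kcal/mol. Taking the 257 counted steps of the class together, the shift of the barrier has +1.5 kcal/mol as its median and +1.1 kcal/mol to +1.9 kcal/mol as the span of eight in ten; this step is one of the counted; it lies within that span. If a further step of this class is in question, the class's rule gives that step's barrier in the conductor-like model of toluene as the one in the gas phase plus 1.5 kcal/mol; the margin on that is 0.4 kcal/mol, the farthest that the span runs from its median; the margin takes up the spread of the shift: how near a continuum model comes to a real solvent is another matter. For the step at hand, 12.7 kcal/mol plus 1.5 kcal/mol gives 14.2 kcal/mol, the very value computed in the conductor-like model of toluene, to the tenth; the barrier in the gas phase, left as it is, lies 1.5 kcal/mol from the value computed in the conductor-like model of toluene.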